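`CC(C)[C@@H:1](C1CCC1)[C:3](=O)[N:6]=[N+:9]=[N-:8]`

What stays the same in both reactions? C1 carries an isopropyl group and is bonded to the carbonyl carbon C3. C3 carries the azide chain N6, N9, N8. Both reactions run the same step, `CC(C)[C@@H:1](C1CCC1)[C:3](=O)[N:6]=[N+:9]=[N-:8]>>CC(C)[C@@H:1](C1CCC1)[N:6]=[C:3]=O.[N:9]#[N:8]` being the cyclobutyl case. C1-N6 forms. C1-C3 breaks. N6-N9 breaks. C3-N6 rises to a double bond, N8-N9 rises to a triple bond, and N9 and N8 leave as dinitrogen.

One thing differs, the other group on C1. It is cyclobutyl in `CC(C)[C@H:1]([C:3](=O)[N:6]=[N+:9]=[N-:8])C1CCC1` and methoxymethyl in `COC[C@H:1]([C:3](=O)[N:6]=[N+:9]=[N-:8])C(C)C`. The cyclobutyl group is a four-membered carbon ring. The methoxymethyl group is an open chain with one oxygen in it. I fix the position now: the change sits directly on C1, an atom that gains one bond and loses another in this step.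

That leaves me three questions. What does the change do to the barrier? What does it do to the two bonds at C1? Does anything shift at N6 or N9?

Barrier comes first, and I need a convention for it. Unless something else is named, an energy here is an electronic energy at ωB97M-V/def2-TZVP on geometries from B3LYP-D3(BJ)/def2-SVP in the gas phase, and a barrier is counted from the reactant at its lowest located minimum. For the barrier itself, from the cyclobutyl member to the methoxymethyl member the barrier in electronic energy above the reactant at its lowest located minimum at ωB97M-V/def2-TZVP//B3LYP-D3(BJ)/def2-SVP in the gas phase goes up by 2.2 kcal/mol, from 25.6 kcal/mol to 27.8 kcal/mol.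

Now I go to each transition state. By bond order is meant the Wiberg bond order in the IAO basis, by charge the IAO charge, at B3LYP-D3(BJ)/def2-SVP. I start at C1, where the group sits, with the new bond C1-N6, and I compare it with N6-N9. At the transition state of the cyclobutyl member, C1-N6 is less advanced than N6-N9. Then the methoxymethyl member: N6-N9 is further along than C1-N6 at the transition state of the methoxymethyl member.

Next is C1-C3, the bond that breaks at C1. At the transition state of the cyclobutyl member, N6-N9 is further along than C1-C3, and N6-N9 is further along than C1-C3 at the transition state of the methoxymethyl member.

Do the members part anywhere in bond progress or in charge on the reacting atoms? The two members are about the same in the share of its change in bond order that C1-N6 has made, the share of its change in bond order that C1-C3 has made, the share of its change in bond order that N6-N9 has made, the charge on C1, the charge on C3, the charge on N6 and the charge on N9, all at the transition state.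

Where on the path does the saddle point sit? The transition state is early in both members.

How does the step end? I take the separated products, the new molecule and dinitrogen, and set them against the reactant. The reaction energy in electronic energy between the separate, relaxed molecules of the two sides at ωB97M-V/def2-TZVP//B3LYP-D3(BJ)/def2-SVP in the gas phase for the cyclobutyl member, -54.9 kcal/mol, and that for the methoxymethyl member, -54.4 kcal/mol, are about the same.

I finish with the two barriers once again, now at the level of the geometries: the barrier in electronic energy above the reactant at its lowest located minimum at B3LYP-D3(BJ)/def2-SVP in the gas phase for the methoxymethyl member, 35.1 kcal/mol, is higher than that for the cyclobutyl member, 33.7 kcal/mol.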